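Start at the reactant end of the path, where no bond has begun to change and both molecules stand as on the left of this reaction: `N#CC[N:7]=[N+:2]=[N-:5].CC(C)O[CH:6]=[CH2:3]>>CC(C)O[C@@H:6]1[N:5]=[N:2][N:7](CC#N)[CH2:3]1`.

The step drawn here, read from left to right, is a 1,3-dipolar cycloaddition of an azide to an alkene.

What is the azide? In `N#CC[N:7]=[N+:2]=[N-:5]` three nitrogen atoms form a chain, N7, N2 and N5 in that order. N7 is joined to N2 by a double bond, and N2 is joined to N5 by another. N2 carries a formal positive charge, and N5 carries a formal negative charge.

What does the azide bear? N7 holds a methylene carbon, and that carbon holds the cyano group. The cyano group thus stands one carbon away from N7. N2 and N5 bear no group at all.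

What is the alkene? In `CC(C)O[CH:6]=[CH2:3]` the carbon-carbon double bond joins C6 and C3. C3 is a methylene end with two hydrogens and no other group. C6 holds one hydrogen and the ether oxygen, and that oxygen carries an isopropyl group. The molecule is isopropyl vinyl ether.

Which new bonds form? Two of them, and each joins an end of the nitrogen chain to an end of the double bond. N7-C3 forms between the nitrogen with the cyanomethyl group and the methylene end. N5-C6 forms between the terminal nitrogen and the carbon with the ether oxygen.

What becomes of the bonds already there? N7-N2 drops to a single bond. C3-C6 drops to a single bond. N2-N5 is drawn as a double bond on both sides of the reaction. No bond is drawn as broken.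

What does the product look like? In `CC(C)O[C@@H:6]1[N:5]=[N:2][N:7](CC#N)[CH2:3]1` the atoms C6, N5, N2, N7 and C3 make up a five-membered ring, closed by the bond from C3 back to C6. The formal charges are gone. N7 keeps the cyanomethyl group, and C6 keeps its hydrogen and the isopropoxy group. C3 is now a ring methylene, and C6 is a stereocentre.

Where do the reacting atoms stand between these ends? At the saddle point N7, N2, N5, C6 and C3 form a ring of five atoms.

Counted from the complex of the two partners, the energies are electronic, at B3LYP-D3(BJ)/def2-SVP in the gas phase; how far a bond has come is measured by the share made of its change in Wiberg bond order from end to end of the path. The barrier comes to 21.6 kcal/mol, the reaction energy to -22.4 kcal/mol. The saddle point has N7-C3 at 2.12 Å (bond order 0.34) and N5-C6 at 2.23 Å (bond order 0.31). At the saddle point the two forming bonds have come 34% of their way on the mean; its class, 434 steps computed alike, has a median of 35%, with eight of ten from 26% to 39%: this step lies inside that span. Halved at the median of their reaction energies, -21.0 kcal/mol, these steps show a median of 34% at the saddle points of the more downhill half and of 37% in the other half: in this class the bonds have come less far at the saddle points of the more downhill steps; this step is of the more downhill half. From class to class: of the 87 classes computed alike, the third whose median reaction energies are the most downhill (-107.9 kcal/mol to -31.5 kcal/mol) has its classes' saddle points at a median of 27%, the middle third 39%, the third at the uphill end (-9.5 kcal/mol to +39.7 kcal/mol) 51%; this step's class, at -21.0 kcal/mol, is of the middle third; for related steps textbooks know this direction, the more downhill the earlier the saddle point, as the Hammond postulate. Within 9 points of the median of this step's class: there lie eight of ten or more of its steps, and so much a next step of the class has to allow for; less far the more downhill that next step is.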